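The forecaster saw no number. It saw the structures and the bonds that change. I begin from the same drawing: `N[CH:8]([NH2:5])[CH:7](O)C[CH:9]=[CH2:2]>>O[CH:7]1C[CH:9]1[CH3:2].[H]/[N:5]=[CH:8]\N`.

Let me read it. C8 carries two nitrogens, N5 and a second amino group. C7 is bonded to C8 and bears the hydroxyl group. A methylene links C7 to C9. C9 is the inner carbon of a terminal alkene, and C2 is its end.

What must happen? H5 leaves N5 and lands on C2. The C7-C8 bond breaks. The new C7-C9 bond closes a three-membered ring with the methylene. C8-N5 rises to a double bond. C9-C2 drops to a single bond. So two bonds form and two break. Six reacting atoms make the ring of the transition state: H5, N5, C8, C7, C9 and C2. One product keeps the new ring, with a methyl group on C9 and the hydroxyl group on C7. The other is a small fragment, with C8 between N5 and the amino group.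

Now the forecast. The forecaster reasoned that C7 would have to swing from C8 over to C9. It expected C7 to sit roughly midway between those two carbons, with partial bonds to both. It thought the tight new ring should already bend the chain. It expected the lone pair on N5 and the second amino group to help push C7 out. The hydroxyl group on C7 should give only modest help. The forecaster judged that breaking a carbon-carbon bond and a nitrogen-hydrogen bond at once should be costly. The forecaster expected H5 to stand roughly midway between N5 and C2. It expected the forming C7-C9 bond to stay long, since carbon migration should trail the hydrogen shift. The forecaster concluded that the transition state should be central, since bond breaking and bond making should balance.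

I turn to the calculation. What follows is electronic energy at ωB97M-V/def2-TZVP on geometries from B3LYP-D3(BJ)/def2-SVP in the gas phase wherever nothing else is named, with each barrier counted from the minimum at the reactant end of the path. How high is the climb? The calculation gives a barrier of 79.9 kcal/mol in electronic energy above the minimum at the reactant end of the path at ωB97M-V/def2-TZVP//B3LYP-D3(BJ)/def2-SVP in the gas phase. The blind forecast of 62.0 kcal/mol for the barrier in electronic energy above the minimum at the reactant end of the path at ωB97M-V/def2-TZVP//B3LYP-D3(BJ)/def2-SVP in the gas phase was 17.9 kcal/mol too low. Next comes a reaction energy of 9.4 kcal/mol in electronic energy between the minima at the two ends of the path at ωB97M-V/def2-TZVP//B3LYP-D3(BJ)/def2-SVP in the gas phase.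

I go to the landing site of the hydrogen. The optimised structure has C2-H5 at 1.71 Å at the transition state. The forecast of 1.52 Å for C2-H5 was 0.19 Å too short. Beside that I set C2-H5 at 1.10 Å at the product end of the path.

Now the ring closure. The computed geometry puts C7-C9 at 1.91 Å at the transition state. The forecast of 2.05 Å for C7-C9 was 0.14 Å too long, which counts as a hit. For comparison I take C7-C9 at 1.52 Å at the product end of the path.

Now the two bonds that break. The bond that gives up the hydrogen shows N5-H5 at 1.02 Å at the reactant end of the path and N5-H5 at 1.11 Å at the transition state. So H5 stands nearer to N5 than the roughly midway position that the forecaster expected. The carbon-carbon bond that breaks shows C7-C8 at 1.55 Å at the reactant end of the path and C7-C8 at 2.50 Å at the transition state. C7 thus sits further over towards C9 than the forecaster's guess of roughly midway.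

What moves? The structure carries a single imaginary frequency of 608i cm-1. Which bond carries that motion? Of the stretching of the four forming and breaking bonds in the imaginary mode, C2-H5 makes up 53%, and of the stretching of the four forming and breaking bonds in the imaginary mode, C7-C8 makes up 6%.

Next, the electrons. The bond orders are of Wiberg's kind, in the IAO basis and the charges are IAO charges, at B3LYP-D3(BJ)/def2-SVP. The atom that receives the hydrogen shows -0.29 e on C2 at the reactant end of the path and -0.52 e on C2 at the transition state. The atom that gives it up shows -0.55 e on N5 at the reactant end of the path and -0.44 e on N5 at the transition state. The traveller itself carries 0.24 e on H5 at the reactant end of the path and 0.23 e on H5 at the transition state.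

How far has each bond come? The two bonds to the hydrogen give a bond order of 0.21 for C2-H5 and a bond order of 0.68 for N5-H5. The carbon skeleton gives a bond order of 0.51 for C7-C9 and a bond order of 0.24 for C7-C8. The two bonds that only change order give a bond order of 1.37 for C8-N5 and a bond order of 1.37 for C9-C2. Counted as progress, C2-H5 has made 22% of its change in bond order, and N5-H5 has made 26% of its change in bond order. C7-C9 has made 55% of its change in bond order, and C7-C8 has made 75% of its change in bond order. The guess that carbon migration would trail the hydrogen shift does not hold. Along the path N5-H5 lags behind C7-C8. As for the whole course, the path has a single stage. On average the four forming and breaking bonds stand at 44% of their change in bond order at the transition state, with a synchronicity of 0.69 at the transition state. The blind forecast that the transition state would be central holds: this is a central transition state.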